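`CN1[CH2:8][CH:9]=[C:5](C2OCCO2)[CH2:1]1`

Start with what sits on the reacting atoms. C8 and C1 both stand next to the ring nitrogen, and that nitrogen carries a methyl group. C5 carries a dioxolane ring and is bonded to C1, while the drawn double bond joins it to C9. Each of C8 and C1 holds two hydrogens, and the ones that react are here called H8 on C8 and H1 on C1. The ring as a whole has five members. Here is the step: `CN1[CH2:8][CH:9]=[C:5](C2OCCO2)[CH2:1]1>>Cn1[cH:8][cH:9][c:5](C2OCCO2)[cH:1]1.[H][H]`. The step drawn here, read from left to right, is a loss of dihydrogen from a five-membered ring (a 1,4-elimination across the ring).

Which bonds must change? H8-C8 and C1-H1 break, H8-H1 forms, C8-C9 and C5-C1 gain double-bond character, and C9-C5 drops to a single bond.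

From the structures alone, what height would you expect? The forecaster reasoned that both carbon-hydrogen bonds must be largely broken before the new bond between the hydrogens is well formed. It reasoned that the two hydrogens must approach each other over the nitrogen. It expected the ring to help a little by holding C1 and C8 close. The forecaster argued that flattening the ring and turning the nitrogen lone pair would work against that help.

And the energy balance? The forecaster pictured a trade of two carbon-hydrogen bonds against one hydrogen-hydrogen bond plus the stabilization of the new aromatic ring. It expected the methyl group and the dioxolane ring to do little either way. It concluded that the step should be close to thermoneutral and slightly uphill.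

Now for the calculation. What follows is electronic energy at ωB97M-V/def2-TZVP on geometries from B3LYP-D3(BJ)/def2-SVP in the gas phase wherever nothing else is named, with each barrier counted from the reactant at its lowest located minimum. On that count, the step faces a 48.7 kcal/mol barrier in electronic energy above the reactant at its lowest located minimum at ωB97M-V/def2-TZVP//B3LYP-D3(BJ)/def2-SVP in the gas phase. As for the height, the blind forecast of 52.0 kcal/mol for the barrier in electronic energy above the reactant at its lowest located minimum at ωB97M-V/def2-TZVP//B3LYP-D3(BJ)/def2-SVP in the gas phase was 3.3 kcal/mol too high.

Where else can the count start? You have a second zero available, and from it the calculation arrives at a 48.7 kcal/mol barrier in electronic energy above the minimum at the reactant end of the path at ωB97M-V/def2-TZVP//B3LYP-D3(BJ)/def2-SVP in the gas phase.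

Next, keep the geometries and change the level: the barrier in electronic energy above the reactant at its lowest located minimum in the gas phase, always with the saddle point and the minima on both sides as optimised at B3LYP-D3(BJ)/def2-SVP, comes to 46.6 kcal/mol at B3LYP-D3(BJ)/def2-SVP, 47.1 kcal/mol at B3LYP-D3(BJ)/def2-TZVP, 50.3 kcal/mol at M06-2X/6-311+G(d,p), 49.8 kcal/mol at M06-2X/def2-TZVP and 48.7 kcal/mol at ωB97M-V/def2-TZVP. Now set each level against the geometry's own. Going from B3LYP-D3(BJ)/def2-SVP to B3LYP-D3(BJ)/def2-TZVP//B3LYP-D3(BJ)/def2-SVP, in electronic energy in the gas phase, moves the barrier, counted from the reactant at its lowest located minimum, by 0.5 kcal/mol, which counts as about the same. How about the remaining two levels? Going from B3LYP-D3(BJ)/def2-SVP to M06-2X/6-311+G(d,p)//B3LYP-D3(BJ)/def2-SVP, in electronic energy in the gas phase, raises the barrier, counted from the reactant at its lowest located minimum, by 3.6 kcal/mol. Going from B3LYP-D3(BJ)/def2-SVP to M06-2X/def2-TZVP//B3LYP-D3(BJ)/def2-SVP, in electronic energy in the gas phase, raises the barrier, counted from the reactant at its lowest located minimum, by 3.2 kcal/mol.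

What does the step cost overall? The calculation settles on a 6.3 kcal/mol reaction energy in electronic energy between the separate, relaxed molecules of the two sides at ωB97M-V/def2-TZVP//B3LYP-D3(BJ)/def2-SVP in the gas phase. The blind forecast of 4.0 kcal/mol for the reaction energy in electronic energy between the separate, relaxed molecules of the two sides at ωB97M-V/def2-TZVP//B3LYP-D3(BJ)/def2-SVP in the gas phase was 2.3 kcal/mol too low.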